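Start with the drawing, and you with it: `Fc1c(F)c(F)c([N:5]=[N+:6]=[N-:1])c(F)c1F.C[C:2]([N+](=O)[O-])=[CH2:4]>>C[C@@:2]1([N+](=O)[O-])[N:5](c2c(F)c(F)c(F)c(F)c2F)[N:6]=[N:1][CH2:4]1`. What sits on the reacting atoms? On the azide side you have a chain of three nitrogens, N5, N6 and N1. N5 carries a pentafluorophenyl group: a six-membered carbon ring with five fluorine atoms on it, and the sixth ring carbon bound to N5. N1 stands at the far end of the chain and carries no group at all. As drawn, N6 bears a formal plus charge and N1 a formal minus charge.

And the other partner? It is an alkene with two very different ends. C2 bears a methyl group and a nitro group and has no hydrogen. C4 is a bare methylene end with two hydrogens.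

Now, which atom meets which? Read the product and you see it: N5 is bound to C2, the carbon with the nitro group, and N1 is bound to C4, the methylene end. So N5-C2 forms and N1-C4 forms in the same step, and a five-membered ring closes through N5, N6, N1, C4 and C2.

What else must change in the drawing? C2-C4 drops to a single bond, and N5-N6 drops to a single bond. In the product the one drawn double bond of the ring lies between N6 and N1, and the ring atoms bear no formal charges. C2 is now a stereocentre, with the methyl group, the nitro group, N5 and C4 around it. Every atom of both partners is still there in the product: nothing leaves.

How high is the pass on the way to this ring?

Each number in a solvent rests on single points at the gas-phase geometries, in electronic energy at B3LYP-D3(BJ)/def2-SVP, and is set against the gas phase; the barrier is counted from the complex of the two partners; up to 0.5 kcal/mol counts as about the same. For this step the calculation finds a barrier of 19.1 kcal/mol in the gas phase. In acetonitrile the conductor-like model lowers the barrier by 0.4 kcal/mol and SMD lowers it by 1.3 kcal/mol: the first counts as about the same as in the gas phase. In toluene the conductor-like model lowers the barrier by 0.2 kcal/mol and SMD lowers it by 1.0 kcal/mol: the first counts as about the same as in the gas phase. In the conductor-like model the barrier comes out about the same in acetonitrile and in toluene: 0.2 kcal/mol apart. By charge is meant the IAO charge. The labelled atoms are, as drawn, the azide nitrogens N5, N6 and N1 and the alkene carbons C2 and C4: at them N5-C2 and N1-C4 form, while C2-C4 and N5-N6 each drop to a single bond. The labelled atoms bear 0.22 e less charge, whatever its sign, at the transition state than at the reactant end of the path. In every 100 steps computed alike whose labelled atoms bear over 0.10 e less charge, signs aside, at the transition state, acetonitrile in the conductor-like model lowers the barrier in 31, raises it in 33 and leaves it about the same in 36: this step belongs to the 36 with about the same barrier; in SMD acetonitrile lowers this step's barrier.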